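`[BH3-:4][NH3+:8].c1cc([N:2]=[CH2:3])co1`

I start with the groups as drawn. The imine carbon C3 is a bare methylene end. The imine nitrogen N2 carries a furan ring. In the other partner, B4 and N8 are bonded to each other. B4 bears three hydrogens, H4 among them, and N8 bears three, H8 among them. The formal charges are negative on boron and positive on nitrogen.

The step as drawn is `[BH3-:4][NH3+:8].c1cc([N:2]=[CH2:3])co1>>[BH2:4][NH2:8].c1cc([NH:2][CH3:3])co1`.

The step drawn here, read from left to right, is a transfer of two hydrogens from an amine borane to an imine.

I read the changes off the drawing. H8-N8 breaks and H8-N2 forms. B4-H4 breaks and H4-C3 forms. C3-N2 drops to a single bond.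

Now for what one would expect from these structures. The forecaster reasoned that H4 would move to C3 as a hydride and H8 to N2 as a proton. It pictured both moves in a single cyclic transition state. The forecaster expected the open terminal carbon to favour the hydride transfer. It thought the furan ring would make N2 a weaker base and raise the cost of the proton transfer. It reasoned that reorganisation at boron and charge build-up at N2 would make up the barrier. For the overall energy, the forecaster reasoned that hydrogenating the imine would release energy, and that dehydrogenating the amine borane would add more. It thought weaker conjugation of the product nitrogen with the furan ring would trim the gain.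

I turn to the energies. Energies are given in electronic energy at ωB97M-V/def2-TZVP//B3LYP-D3(BJ)/def2-SVP in the gas phase, unless something else is named, and a barrier is counted from the separated molecules.

The calculation arrives at a barrier of 8.0 kcal/mol in electronic energy above the separated molecules at ωB97M-V/def2-TZVP//B3LYP-D3(BJ)/def2-SVP in the gas phase. On the height of this climb, the blind forecast of 24.0 kcal/mol for the barrier in electronic energy above the separated molecules at ωB97M-V/def2-TZVP//B3LYP-D3(BJ)/def2-SVP in the gas phase came out 16.0 kcal/mol too high.

I keep the separated molecules as my zero and change the kind of energy. I move to zero-point energy and find a barrier of 7.3 kcal/mol in electronic energy with zero-point energy above the separated molecules at ωB97M-V/def2-TZVP//B3LYP-D3(BJ)/def2-SVP in the gas phase. Enthalpy comes next, with a barrier of 6.3 kcal/mol in enthalpy above the separated molecules at ωB97M-V/def2-TZVP//B3LYP-D3(BJ)/def2-SVP in the gas phase. The free energy brings a barrier of 18.5 kcal/mol in free energy (harmonic, 1 atm) above the separated molecules at ωB97M-V/def2-TZVP//B3LYP-D3(BJ)/def2-SVP in the gas phase. The low modes get their own treatment, and that yields a barrier of 19.0 kcal/mol in free energy (low modes after Grimme, 1 atm) above the separated molecules at ωB97M-V/def2-TZVP//B3LYP-D3(BJ)/def2-SVP in the gas phase.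

The standard state of a free energy for dissolved species is the fixed reference concentration at which every species is counted. With that change of reference, the harmonic treatment carries a barrier of 16.6 kcal/mol in free energy (harmonic, 1 M) above the separated molecules at ωB97M-V/def2-TZVP//B3LYP-D3(BJ)/def2-SVP in the gas phase. The low-mode treatment carries a barrier of 17.1 kcal/mol in free energy (low modes after Grimme, 1 M) above the separated molecules at ωB97M-V/def2-TZVP//B3LYP-D3(BJ)/def2-SVP in the gas phase.

Now I move the zero. The two partners also form a complex, and I count from there. The climb from that complex is a barrier of 17.9 kcal/mol in electronic energy above the complex of the two partners at ωB97M-V/def2-TZVP//B3LYP-D3(BJ)/def2-SVP in the gas phase. From the same zero, the free energy comes to a barrier of 18.0 kcal/mol in free energy (harmonic, 1 atm) above the complex of the two partners at ωB97M-V/def2-TZVP//B3LYP-D3(BJ)/def2-SVP in the gas phase. Counted from the complex of the two partners the barrier in electronic energy at B3LYP-D3(BJ)/def2-SVP in the gas phase is 13.1 kcal/mol higher than counted from the separated molecules. The depth of the complex is no sharp number here: in a double-zeta basis close partners borrow each other's basis functions, and that lowers both the complex and the transition state by a few kcal/mol against the separated molecules.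

That leaves where the step leads. The path ends with a -28.4 kcal/mol reaction energy in electronic energy between the minima at the two ends of the path at ωB97M-V/def2-TZVP//B3LYP-D3(BJ)/def2-SVP in the gas phase. The separate molecules have a -34.0 kcal/mol reaction energy in electronic energy between the separate, relaxed molecules of the two sides at ωB97M-V/def2-TZVP//B3LYP-D3(BJ)/def2-SVP in the gas phase. The blind forecast of -25.0 kcal/mol for the reaction energy in electronic energy between the separate, relaxed molecules of the two sides at ωB97M-V/def2-TZVP//B3LYP-D3(BJ)/def2-SVP in the gas phase came out 9.0 kcal/mol too high.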